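Which bonds have to be made and broken in `CCc1c[cH:11][cH:9][cH:10][c:6]1[O:8][CH2:7][CH:2]=[CH2:4]>>CCC1=C[CH:11]=[CH:9][C@@H:10]([CH2:4][CH:2]=[CH2:7])[C:6]1=[O:8]`? C10-C4 forms and O8-C7 breaks. Everything else you have to find is a change of bond order, so let us walk through the structures atom by atom.

Start on the left. You have a benzene ring with an allyl ether on it: O8 sits on ring carbon C6, and from O8 the chain runs through C7 and C2 to C4, with C2 and C4 sharing the double bond. C6 has two ring neighbours: C10, which carries a hydrogen, and the carbon bearing the ethyl group. Which of them takes the chain? The drawing answers that: the new bond goes to C10.

Which end of the allyl unit arrives there? Look at the right side. C4, the other end of the chain, is now bound to C10, and C7, the carbon that held O8, has become the terminal methylene. So the allyl unit is attached by its opposite end: C2-C4 drops to a single bond, and C7-C2 rises to a double bond.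

What happens to O8? With C7 gone, it is bound to C6 alone, and C6-O8 rises to a double bond: the ether oxygen has become a ketone oxygen.

And the ring? C10 now carries both its hydrogen and the allyl chain, and it is a stereocentre as drawn. C10-C6 and C10-C9 drop to single bonds, and C9-C11 rises to a double bond. The ring keeps its six atoms, and the product is a cyclohexadienone with the ethyl group on the carbon next to C6.

Now the saddle point. In the optimised transition state, C10, C6, O8, C7, C2 and C4 form a ring of six atoms, with the shape of a boat. The bonds C10-C9 and C9-C11, which also change, lie outside that ring. How high is the climb to that boat?

No structure was relaxed in a solvent: each number there rests on single points at the gas-phase geometries and is set against the gas phase; energies are electronic, at B3LYP-D3(BJ)/def2-SVP, the barrier counted from the minimum at the reactant end of the path; 0.5 kcal/mol or less counts as about the same. The calculation gives this step a barrier of 36.1 kcal/mol in the gas phase. For acetonitrile, the conductor-like model lowers the barrier by 1.7 kcal/mol; SMD lowers it by 1.0 kcal/mol. For toluene, the conductor-like model lowers the barrier by 0.9 kcal/mol; SMD lowers it by 0.4 kcal/mol: the second counts as about the same as in the gas phase. Acetonitrile leaves the barrier 0.8 kcal/mol below where toluene leaves it, both in the conductor-like model. The charges are IAO charges. The labelled atoms are the ether oxygen O8, the allyl carbons C7, C2 and C4, and the ring carbons C6, C10, C9 and C11; at them C10-C4 forms, O8-C7 breaks, C6-O8, C7-C2 and C9-C11 rise to double bonds, and C10-C6, C2-C4 and C10-C9 drop to single bonds. Signs aside, the labelled atoms bear 0.24 e more charge at the transition state than at the reactant end of the path. In every 100 steps computed alike whose labelled atoms bear over 0.10 e more charge, signs aside, at the transition state, acetonitrile in the conductor-like model lowers the barrier in 71, raises it in 9 and leaves it about the same in 20: this step belongs to the 71 with the lower barrier; in SMD acetonitrile lowers this step's barrier.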